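Which bonds have to be made and broken, and between which named atoms, in this reaction: `[CH3:8][OH:7].FC(F)[C:6](c1cccc(C(F)(F)F)c1)=[O:9]>>[CH2:8]=[O:7].FC(F)[C@H:6](c1cccc(C(F)(F)F)c1)[OH:9]`? The step drawn here, read from left to right, is an uncatalysed transfer of two hydrogens from an alcohol to a carbonyl group.

Now you can take the bonds one by one. Two bonds form: H8-C6 and H7-O9. Two bonds break: H8-C8 and O7-H7. The remaining pair changes order: C8-O7 rises to a double bond, and C6-O9 drops to a single bond.

What is the alcohol here? It is methanol, `[CH3:8][OH:7]`. Its carbon C8 bears H8, two unnamed hydrogens and O7, and O7 bears H7. You can see that both hydrogens on the move start on neighbouring atoms of this one small molecule, H8 on the carbon and H7 on the oxygen.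

And the carbonyl partner? It is the ketone `[O:9]=[C:6](c1cccc(C(F)(F)F)c1)C(F)F`. Its carbonyl carbon C6 is double-bonded to O9 and carries two carbon substituents. One is a difluoromethyl group, a single carbon with two fluorines and one hydrogen. The other is a benzene ring, attached directly to C6, with a trifluoromethyl group in the meta position. In this ketone, C6 bears no hydrogen and O9 bears none either.

Which hydrogen goes where? H8 passes from carbon to carbon, and H7 passes from oxygen to oxygen. The products are formaldehyde, `C=O`, and the alcohol `[OH:9][C@@H:6](c1cccc(C(F)(F)F)c1)C(F)F`. In the alcohol, C6 is a stereocentre with four different groups, and O9 is now a hydroxyl oxygen.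

The geometries come from B3LYP-D3(BJ)/def2-SVP; the barriers, electronic energies in the gas phase, count from the separated molecules. Between M06-2X/def2-TZVP and ωB97M-V/def2-TZVP this step's barrier moves by +1.0 kcal/mol: from 29.6 kcal/mol to 30.6 kcal/mol. Among the 92 steps of its class computed alike the median move is +1.3 kcal/mol; between +0.9 kcal/mol and +1.6 kcal/mol lie eight of ten: this step lies inside that span. What to allow for on a next step of this class computed alike: 0.4 kcal/mol around the barrier at M06-2X/def2-TZVP with the class's median added, as in eight of ten or more of these steps. This step's own sum, 30.9 kcal/mol, misses its barrier at ωB97M-V/def2-TZVP by 0.3 kcal/mol: within the allowance; without the median added the miss is 1.0 kcal/mol; this step is one of the 92 steps counted.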